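`FC(F)(F)[C:7]#[N+:8][O-:5].COC[C:3](C(=O)OC)=[CH2:6]`

The bonds of this case change within a ring of five atoms: C7, N8 and O5 of one partner, C3 and C6 of the other. The three-atom partner is `FC(F)(F)[C:7]#[N+:8][O-:5]`, in which C7 carries the trifluoromethyl group and a triple bond to N8, while N8 bears a formal positive charge and O5 a formal negative one. The two-atom partner is `COC[C:3](C(=O)OC)=[CH2:6]`. Its C6 is an unsubstituted methylene end; its C3 carries both the methyl ester group and the methoxymethyl group. The product, `COC[C@:3]1(C(=O)OC)[O:5][N:8]=[C:7](C(F)(F)F)[CH2:6]1`, is a five-membered heterocycle in which C3 has become a stereocentre with four different substituents.

Reading the drawn structures side by side fixes what has to happen. C7-C6 forms, and O5-C3 forms. C7-N8 drops to a double bond, and C6-C3 drops to a single bond. The arrangement of the ester carbonyl group relative to the reacting C6-C3 double bond at the saddle point is given as s-cis.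

The drawings leave several things open. How far apart do the atoms of the two new bonds stand at the reactant end of the path, and what does the energy amount to there? How high is the barrier, and where on the path does the saddle point lie? Do the carbon-carbon and the carbon-oxygen bond close together, or one after the other? What remains to be done near the product end?

Two conventions are needed for what comes next. Throughout, charges are IAO charges and bond orders are Wiberg bond orders in the IAO basis. Likewise, energies are given in electronic energy at B3LYP-D3(BJ)/def2-SVP in the gas phase, unless something else is named, and a barrier is counted from the complex of the two partners.

At the reactant end the things to look at are the two gaps across which the partners will be joined, C7 to C6 and O5 to C3. In the computed path, at 1% of the stretch of the path in which the bonds change the electronic energy at B3LYP-D3(BJ)/def2-SVP in the gas phase is 7.8 kcal/mol above the complex of the two partners, with C7-C6 at 2.51 Å (bond order 0.07), O5-C3 at 2.79 Å (0.03).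

The next matter is the top of the profile. The calculation finds an 11.7 kcal/mol barrier in electronic energy above the complex of the two partners at B3LYP-D3(BJ)/def2-SVP in the gas phase. A single-point evaluation on the same geometries yields a 14.0 kcal/mol barrier in electronic energy above the complex of the two partners at ωB97M-V/def2-TZVP//B3LYP-D3(BJ)/def2-SVP in the gas phase. As to its location, the transition state lies at 25% of the stretch of the path in which the bonds change.

The question of sequence concerns the whole course of the two new bonds, and it is treated here only as a statement about the path. On this matter, along the path O5-C3 lags behind C7-C6. What this says about the saddle point itself is left open here.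

What remains is the product end, where the ring is all but drawn as in the heterocycle; the quantities to inspect are again the two new contacts, and in particular the distance from O5 to the substituted carbon C3. There, at 97% of the stretch of the path in which the bonds change the electronic energy at B3LYP-D3(BJ)/def2-SVP in the gas phase is 32.2 kcal/mol below the complex of the two partners, with C7-C6 at 1.52 Å (bond order 0.98), O5-C3 at 1.66 Å (0.78).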